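`C1CC1[N+:4](=[CH2:5])[O-:6].Cl[C:8]#[CH:3]`

We begin with the ring of five reacting atoms at the saddle point of this step, C5, N4, O6, C3 and C8, and we write the reaction on the board: `C1CC1[N+:4](=[CH2:5])[O-:6].Cl[C:8]#[CH:3]>>Cl[C:8]1=[CH:3][O:6][N:4](C2CC2)[CH2:5]1`.

As drawn, from left to right, this step is a 1,3-dipolar cycloaddition of a nitrone to an alkyne.

Let us read the left side slowly. In `[CH2:5]=[N+:4]([O-:6])C1CC1`, N4 carries the formal positive charge and the cyclopropyl group, C5 is a methylene end doubly bonded to N4, and O6 carries the formal negative charge. In `[CH:3]#[C:8]Cl`, C8 bears the chlorine, C3 bears a hydrogen, and the two are joined by a triple bond. Two bonds form: C5-C8 and O6-C3. C5-N4 drops to a single bond. C8-C3 is drawn triple on the left and double on the right. The product `Cl[C:8]1=[CH:3][O:6][N:4](C2CC2)[CH2:5]1` is a ring of five atoms, with the chlorine still on C8 and the cyclopropyl group still on N4, and neither N4 nor O6 has a formal charge any more.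

The saddle point and the minima on both sides are optimised at B3LYP-D3(BJ)/def2-SVP, and every other level here is a single point on those geometries. So what do the other levels do to the barrier of this step? And how high is the barrier at each of them?

Before any energy, we fix the convention: what follows is electronic energy at B3LYP-D3(BJ)/def2-SVP in the gas phase, with each barrier counted from the separated molecules, wherever nothing else is named.

Our first stop keeps the same functional and takes another basis set. Going from B3LYP-D3(BJ)/def2-SVP to B3LYP-D3(BJ)/6-31G(d)//B3LYP-D3(BJ)/def2-SVP, in electronic energy in the gas phase, lowers the barrier, counted from the separated molecules, by 1.5 kcal/mol. Now we bring in a different functional with a triple-zeta basis set. Going from B3LYP-D3(BJ)/def2-SVP to M06-2X/def2-TZVP//B3LYP-D3(BJ)/def2-SVP, in electronic energy in the gas phase, raises the barrier, counted from the separated molecules, by 6.2 kcal/mol. One level remains on our list. Going from B3LYP-D3(BJ)/def2-SVP to ωB97X-D/6-311+G(d,p)//B3LYP-D3(BJ)/def2-SVP, in electronic energy in the gas phase, raises the barrier, counted from the separated molecules, by 4.6 kcal/mol.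

Now the barriers themselves, in the same order. We start from a barrier that comes to 9.2 kcal/mol in electronic energy above the separated molecules at B3LYP-D3(BJ)/def2-SVP in the gas phase. Next on the board goes a barrier that comes to 7.7 kcal/mol in electronic energy above the separated molecules at B3LYP-D3(BJ)/6-31G(d)//B3LYP-D3(BJ)/def2-SVP in the gas phase. Then we write a barrier that comes to 15.4 kcal/mol in electronic energy above the separated molecules at M06-2X/def2-TZVP//B3LYP-D3(BJ)/def2-SVP in the gas phase. The last line carries a barrier that comes to 13.8 kcal/mol in electronic energy above the separated molecules at ωB97X-D/6-311+G(d,p)//B3LYP-D3(BJ)/def2-SVP in the gas phase.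

What about the whole step, from the two molecules on the left to the ring on the right? We start from a reaction energy that comes to -54.1 kcal/mol in electronic energy between the separate, relaxed molecules of the two sides at B3LYP-D3(BJ)/def2-SVP in the gas phase. Next comes a reaction energy that comes to -58.1 kcal/mol in electronic energy between the separate, relaxed molecules of the two sides at B3LYP-D3(BJ)/6-31G(d)//B3LYP-D3(BJ)/def2-SVP in the gas phase. Then we have a reaction energy that comes to -52.3 kcal/mol in electronic energy between the separate, relaxed molecules of the two sides at M06-2X/def2-TZVP//B3LYP-D3(BJ)/def2-SVP in the gas phase. The last entry is a reaction energy that comes to -55.1 kcal/mol in electronic energy between the separate, relaxed molecules of the two sides at ωB97X-D/6-311+G(d,p)//B3LYP-D3(BJ)/def2-SVP in the gas phase.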